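Here is the step as drawn, read from left to right: `Oc1ccc(/[CH:4]=[CH:2]\[CH2:8][O:5][CH:6]=[CH2:3])cc1>>Oc1ccc([C@@H:4]([CH2:3][CH:6]=[O:5])[CH:2]=[CH2:8])cc1`. What sits on the reacting atoms? Take the reactant from its ring end. C4 carries a benzene ring, and that ring bears a hydroxyl group para to C4. C4 also carries one hydrogen and is joined by a double bond to C2, which carries one hydrogen as well. That double bond is drawn cis: the benzene ring on C4 and the methylene carbon C8 on C2 stand on the same side of it. C8 is bonded to C2 and to the ether oxygen O5. The other bond of O5 goes to C6, a carbon with one hydrogen, and C6 is joined by a double bond to C3, a terminal methylene carbon. So C3 and C6 carry hydrogens alone, and the one substituent on this chain of reacting atoms is the hydroxyl-bearing ring on C4.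

The step drawn here, read from left to right, is a Claisen-type [3,3]-sigmatropic rearrangement of an allyl vinyl or allyl aryl ether, sulfide or amine.

Which bonds change? One carbon-carbon bond forms and one carbon-oxygen bond breaks. C3-C4 is the new bond, and it joins the terminal methylene carbon to the ring-bearing carbon. O5-C8 breaks, and the ether linkage is lost. What becomes of the two double bonds? C3-C6 drops to a single bond, while C6-O5 rises to a double bond. C2-C4 drops to a single bond, while C8-C2 rises to a double bond.

What do you hold at the end of the step? C6 is now an aldehyde carbon with O5 as its carbonyl oxygen, and C3 is a methylene group between C6 and C4. C4 now bears four different groups: its hydrogen, the benzene ring, the C3 chain and a vinyl group made of C2 and C8. It is a stereocentre, drawn with one configuration. The ring and its hydroxyl group stand as drawn on both sides of the reaction. And the shape of the passage between the two? At the saddle point the six reacting atoms C3, C4, C2, C8, O5 and C6 form a ring, and that ring is a boat.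

Counted from the minimum at the reactant end of the path, the energies are electronic, at B3LYP-D3(BJ)/def2-SVP in the gas phase; how far a bond has come is measured by the share made of its change in Wiberg bond order from end to end of the path. 32.8 kcal/mol up to the saddle point, -12.6 kcal/mol from end to end of the path. The saddle point in numbers: C3-C4 2.52 Å (bond order 0.26) and O5-C8 2.06 Å (bond order 0.32). 46%: so far, on the mean, the two forming and breaking bonds have come at the saddle point; over 2,117 steps of the class, computed alike, the median is 44%, and the middle eight tenths run from 37% to 54%: this step lies inside that span. These steps split at their median reaction energy, -16.3 kcal/mol: the more downhill half has its saddle points at a median of 41%, the other half at 46%: in this class the bonds have come less far at the saddle points of the more downhill steps; this step is of the less downhill half. From class to class: of the 87 classes computed alike, the third whose median reaction energies are the most downhill (-107.9 kcal/mol to -31.5 kcal/mol) has its classes' saddle points at a median of 27%, the middle third 39%, the third at the uphill end (-9.5 kcal/mol to +39.7 kcal/mol) 51%; this step's class, at -16.3 kcal/mol, is of the middle third; for related steps textbooks know this direction, the more downhill the earlier the saddle point, as the Hammond postulate. Within 10 points of the median of this step's class: there lie eight of ten or more of its steps, and so much a next step of the class has to allow for; less far the more downhill that next step is.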